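We have two bonds to make and two to break in `OC[c:7]1nc[cH:9][n:8][n:3]1.Fc1ccc(C[C:1]#[CH:6])cc1>>OC[c:7]1nc[cH:9][cH:6][c:1]1Cc1ccc(F)cc1.[N:8]#[N:3]`: C7-C1 and C9-C6 form, while C7-N3 and N8-C9 break. Let us read the drawing slowly. On the left, `OC[c:7]1nc[cH:9][n:8][n:3]1` is a six-membered ring with three nitrogens; N3 and N8 are neighbours in it, C7 carries the hydroxymethyl group, and C9 carries a hydrogen. Beside it, `[CH:6]#[C:1]Cc1ccc(F)cc1` is a terminal alkyne: C6 carries the hydrogen, and C1 carries the methylene that links it to the fluorophenyl ring. On the right, `OC[c:7]1nc[cH:9][cH:6][c:1]1Cc1ccc(F)cc1` is a six-membered ring with one nitrogen, closed through C1 and C6, and `[N:8]#[N:3]` is dinitrogen, made of N3 and N8. Do the new carbon-carbon bonds and the loss of dinitrogen belong to one step, or does the path stop somewhere between them?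

As drawn, from left to right, this step is a Diels-Alder reaction of a triazine or pyridazine with an alkyne in which dinitrogen leaves in the same kinetic step. From the saddle point the path followed at this level leads down to the aromatic ring and dinitrogen; at the bicyclic adduct's geometry, far below the saddle point, it crosses a nearly flat shelf, falling only a little, without stopping at a minimum: on this path cycloaddition and loss of dinitrogen are one step.

The saddle point and the minima on both sides are optimised at B3LYP-D3(BJ)/def2-SVP, and every other level we name is a single point on those structures. Two questions stand on the board. How high is this saddle point? How far does that number differ from level to level?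

Let us fix the convention: here the level is B3LYP-D3(BJ)/def2-SVP in the gas phase, energies are told in electronic energy and a barrier is measured from the separated molecules, save where something else is named. We start with the geometry's own level, and the calculation finds a barrier that comes to 15.7 kcal/mol in electronic energy above the separated molecules at B3LYP-D3(BJ)/def2-SVP in the gas phase. Changing the functional while the basis set stays, we get a barrier that comes to 19.1 kcal/mol in electronic energy above the separated molecules at ωB97X-D/def2-SVP//B3LYP-D3(BJ)/def2-SVP in the gas phase. Changing the basis set as well, we arrive at a barrier that comes to 21.8 kcal/mol in electronic energy above the separated molecules at ωB97X-D/6-311+G(d,p)//B3LYP-D3(BJ)/def2-SVP in the gas phase.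

Now the two sides of the drawing, taken in the same order of levels. We begin with a reaction energy that comes to -99.9 kcal/mol in electronic energy between the separate, relaxed molecules of the two sides at B3LYP-D3(BJ)/def2-SVP in the gas phase. Next on the board stands a reaction energy that comes to -101.9 kcal/mol in electronic energy between the separate, relaxed molecules of the two sides at ωB97X-D/def2-SVP//B3LYP-D3(BJ)/def2-SVP in the gas phase. The third entry is a reaction energy that comes to -101.3 kcal/mol in electronic energy between the separate, relaxed molecules of the two sides at ωB97X-D/6-311+G(d,p)//B3LYP-D3(BJ)/def2-SVP in the gas phase.

Back to the saddle point. How far does each single-point barrier stand from the one at the geometry's own level? We keep our order of levels: set against B3LYP-D3(BJ)/def2-SVP, ωB97X-D/def2-SVP//B3LYP-D3(BJ)/def2-SVP raises the barrier, counted from the separated molecules, by 3.4 kcal/mol; both barriers are in electronic energy in the gas phase. And with the changed basis set, set against B3LYP-D3(BJ)/def2-SVP, ωB97X-D/6-311+G(d,p)//B3LYP-D3(BJ)/def2-SVP raises the barrier, counted from the separated molecules, by 6.1 kcal/mol; both barriers are in electronic energy in the gas phase.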